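Read from left to right, the step is `CC[C:9](=[O:6])/[CH:3]=[C:1](/C)[O:7][CH:2]=O>>CC/[C:9]([O:6][CH:2]=O)=[CH:3]/[C:1](C)=[O:7]`. In the reactant C9 bears an ethyl group and the carbonyl oxygen O6, C1 bears a methyl group and the oxygen O7, and O7 carries the formyl carbon C2. The carbon C3, with its one hydrogen, links C9 to C1. In the product C2 is bonded to O6, and O7 is the carbonyl oxygen on C1. The O6-C2 bond forms and the O7-C2 bond breaks. C9-C3 and C1-O7 each rise to a double bond, while O6-C9 and C3-C1 each drop to a single bond. As drawn, from left to right, this step is a 1,5-shift of an acyl group between the two oxygens of an enol ester of a 1,3-dicarbonyl compound.

From the structures one would expect electron density to flow from O6 onto C2, with C2 bridging O6 and O7 as a tetrahedral carbon at the transition state. The forecaster argued that no solvent would be there to stabilize charge separation. The forecaster expected the main cost to be the partial breaking of a strong carbon-oxygen ester bond before the new bond had formed. For the two ends of the step, the forecaster reasoned that both sides would keep one conjugated enone and one formate ester, and that only the ethyl and methyl groups would trade places. It expected the move of the ethyl group from the ketone to the enol ester carbon to cost almost nothing, which would leave the step essentially thermoneutral and marginally uphill.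

The next question is how high the climb is. Barriers are counted from the reactant at its lowest located minimum; unless something else is named they are given in electronic energy, in the gas phase, at ωB97M-V/def2-TZVP//B3LYP-D3(BJ)/def2-SVP. The calculation gives a barrier of 12.5 kcal/mol in electronic energy above the reactant at its lowest located minimum at ωB97M-V/def2-TZVP//B3LYP-D3(BJ)/def2-SVP in the gas phase. On the height of the climb, the blind forecast of 27.0 kcal/mol for the barrier in electronic energy above the reactant at its lowest located minimum at ωB97M-V/def2-TZVP//B3LYP-D3(BJ)/def2-SVP in the gas phase was 14.5 kcal/mol too high.

The kinds of energy come next, one at a time. The zero-point correction gives a barrier of 12.5 kcal/mol in electronic energy with zero-point energy above the reactant at its lowest located minimum at ωB97M-V/def2-TZVP//B3LYP-D3(BJ)/def2-SVP in the gas phase. The thermal step to enthalpy brings a barrier of 11.9 kcal/mol in enthalpy above the reactant at its lowest located minimum at ωB97M-V/def2-TZVP//B3LYP-D3(BJ)/def2-SVP in the gas phase. The harmonic free energy comes to a barrier of 13.0 kcal/mol in free energy (harmonic, 1 atm) above the reactant at its lowest located minimum at ωB97M-V/def2-TZVP//B3LYP-D3(BJ)/def2-SVP in the gas phase. The treatment of low modes after Grimme gives each vibration an entropy between that of a harmonic oscillator and that of a free rotor, closer to the rotor the softer the vibration, and it keeps zero-point energy and enthalpy harmonic. This treatment yields a barrier of 13.0 kcal/mol in free energy (low modes after Grimme, 1 atm) above the reactant at its lowest located minimum at ωB97M-V/def2-TZVP//B3LYP-D3(BJ)/def2-SVP in the gas phase. The other standard state appears in a barrier of 13.0 kcal/mol in free energy (harmonic, 1 M) above the reactant at its lowest located minimum at ωB97M-V/def2-TZVP//B3LYP-D3(BJ)/def2-SVP in the gas phase. With both changes in place, the saddle point shows a barrier of 13.0 kcal/mol in free energy (low modes after Grimme, 1 M) above the reactant at its lowest located minimum at ωB97M-V/def2-TZVP//B3LYP-D3(BJ)/def2-SVP in the gas phase.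

The path then leads to the product. The step has a reaction energy in electronic energy between the minima at the two ends of the path at ωB97M-V/def2-TZVP//B3LYP-D3(BJ)/def2-SVP in the gas phase that comes to 0.5 kcal/mol. The path also shows a reaction energy in electronic energy between the minima at the two ends of the path at B3LYP-D3(BJ)/def2-SVP in the gas phase that comes to 0.6 kcal/mol. The two sides show a reaction energy in electronic energy between the separate, relaxed molecules of the two sides at ωB97M-V/def2-TZVP//B3LYP-D3(BJ)/def2-SVP in the gas phase that comes to 0.5 kcal/mol. The blind forecast of 0.5 kcal/mol for the reaction energy in electronic energy between the separate, relaxed molecules of the two sides at ωB97M-V/def2-TZVP//B3LYP-D3(BJ)/def2-SVP in the gas phase was exactly right, which counts as a hit.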